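As drawn in `[CH2:6]=[CH:5]CN(C(=O)C(O)=O)c1[c:4]ccnc1C(=O)Nc1sccn1>>c1cnc(C(Nc2nccs2)=O)c2[c:4]1[C@H:5]([CH2:6])CN2C(C(=O)O)=O`, C4 is a pyridine ring carbon with an open valence. One ring neighbour of C4 bears a hydrogen, and the other carries the tertiary amide nitrogen. Next to that nitrogen-bearing carbon, the ring holds a carboxamide group whose nitrogen is attached to a thiazole ring. The tertiary nitrogen also bears a carbonyl group linked to a carboxylic acid, together with an allyl group. A methylene joins this nitrogen to C5, which has one hydrogen and a double bond to the terminal methylene C6.

Comparing the two sides settles which bonds change. C5-C4 forms, joining the allyl group to the pyridine ring. C6-C5 becomes single, and C6 bears the open valence in the product. The new ring runs through C4, C5, the allyl methylene, the tertiary nitrogen and the ring carbon that bears it. The drawing shows a five-membered ring closure by an aryl radical on an allyl group.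

How long is the forming bond at the saddle point, and how long is the former double bond there? The transition state has C5-C4 at 2.30 Å in the transition state and C6-C5 measuring 1.35 Å in the transition structure. The neighbouring minima have C6-C5 measuring 1.32 Å at the reactant end and C6-C5 measuring 1.48 Å at the end of the path. The new ring bond appears with C5-C4 at 1.52 Å at the path's end.

How high does the barrier lie, and where does the step finish? For the energies, gas-phase free energy (1 atm, 298 K, low modes treated after Grimme) is meant, counted from the minimum at the start of the path. Behind both geometries and energies stands OrbMol v2 (a neural network potential). The ring closure has a barrier that comes to 3.2 kcal/mol. The step comes with a -33.2 kcal/mol reaction energy from the first minimum to the last. The barrier rests on a single starting conformer. The potential imitates ωB97M-V in def2-TZVPD.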